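What happens, bond by bond, in the step `c1ccc([C:4]#[N+:1][S-:5])cc1.Brc1ccc([CH:9]=[CH2:6])cc1>>Brc1ccc([C@H:9]2[S:5][N:1]=[C:4](c3ccccc3)[CH2:6]2)cc1`, and how high is its barrier?

On the left, a phenyl ring sits on C4, which is joined to N1 by a triple bond as drawn. N1 carries a positive formal charge and bears S5, which carries a negative one. In the other molecule, a bromophenyl group sits on C9, and C6 is a bare methylene end. Partner A is `[S-:5][N+:1]#[C:4]c1ccccc1`, which bears N1, C4 and S5, and partner B is `[CH2:6]=[CH:9]c1ccc(Br)cc1`, which bears C6 and C9. As drawn, from left to right, this step is a 1,3-dipolar cycloaddition of a nitrile sulfide to an alkene.

The right-hand side is drawn with a five-membered ring. Two bonds form to close it, C4-C6 and S5-C9. C6-C9 drops to a single bond, and C4-N1 is triple on the left and double on the right. This leaves several questions open: how far these bonds have come at the transition state, whether the path pauses at an intermediate, which partner gives electrons, and how high the climb is.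

Charges are IAO charges and bond orders are Wiberg bond orders in the IAO basis, at B3LYP-D3(BJ)/def2-SVP. The optimised saddle point has 2.23 Å for C4-C6 and 2.87 Å for S5-C9 at the transition state, and the product end of the path has a C4-C6 distance of 1.52 Å at the product end of the path and an S5-C9 distance of 1.88 Å. In terms of bond order, the bond order of S5-C9 at the transition state, 0.20, is smaller than that of C4-C6, 0.29. The bonds drawn as multiple on the left stand at a C4-N1 bond order of 2.11 at the transition state and a C6-C9 bond order of 1.61. The two forming bonds have made 25% of their change in bond order on average, and this is an early transition state.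

What motion crosses the saddle point? The structure has a single imaginary frequency of 326i cm-1. Of the stretching of the two forming bonds in the imaginary mode, C4-C6 makes up 83%. Does an intermediate interrupt the path? The path runs in one stage.

Which partner gives electrons? The calculation places a net charge of 0.01 e on partner A at the transition state and a net charge of -0.01 e on partner B at the transition state. Turning to the frontier orbitals, the gap from the HOMO of partner A to the LUMO of partner B at B3LYP-D3(BJ)/def2-SVP, 4.3 eV, and the gap from the HOMO of partner B to the LUMO of partner A at B3LYP-D3(BJ)/def2-SVP, 4.3 eV, are about the same.

Now the energies. What follows is free energy (harmonic, 1 M) at ωB97M-V/def2-TZVP on geometries from B3LYP-D3(BJ)/def2-SVP in the gas phase, with each barrier counted from the complex of the two partners, wherever nothing else is named. The climb to the saddle point comes out as a barrier of 19.3 kcal/mol at ωB97M-V/def2-TZVP//B3LYP-D3(BJ)/def2-SVP in the gas phase, in free energy (harmonic, 1 M), above the complex of the two partners. The step ends with a reaction energy of -36.0 kcal/mol at ωB97M-V/def2-TZVP//B3LYP-D3(BJ)/def2-SVP in the gas phase, in free energy (harmonic, 1 M), between the minima at the two ends of the path.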